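Drawn side by side, the two dipoles differ at one position. In `[CH2-:1]/[N+:7](C)=[CH:3]\[C:6](C)=O` C3 carries an acetyl group, with the carbonyl carbon C6 bonded directly to C3; in `[CH2-:1]/[N+:7](C)=[CH:3]\CC` C3 carries an ethyl group. The rest is shared: C1 is an unsubstituted methylene end, N7 stands between C1 and C3 and bears a methyl group, and the alkene `C/[CH:9]=[CH:5]/C(F)(F)F` has a methyl group on C9 and a trifluoromethyl group on C5. The acetyl member runs as `C/[N+:7]([CH2-:1])=[CH:3]/[C:6](C)=O.C/[CH:9]=[CH:5]/C(F)(F)F>>C[N:7]1[CH2:1][C@@H:9](C)[C@H:5](C(F)(F)F)[C@@H:3]1[C:6](C)=O`. C3-C5 and C1-C9 are the two new bonds, and the ethyl member forms the same pair. The varied group sits on C3, an atom that gains a bond.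

From these structures one would expect the ethyl dipole to be the stronger nucleophile, with a high-lying filled orbital. The forecaster reasoned that the carbonyl at C6 would pull charge out of the dipole and lower its filled orbital. The forecaster reasoned that this conjugation would stabilise the separated acetyl reactant. With energies counted from the separated molecules, that stabilisation should be a cost to recover at the transition state. A lower-lying filled orbital should also overlap less well with the alkene. The forecaster expected the ethyl member to have the lower barrier, and it guessed a definite size for the gap.

The setting, unless another is named: electronic energy, ωB97M-V/def2-TZVP//B3LYP-D3(BJ)/def2-SVP, the gas phase, with a barrier measured from the separated molecules. The blind forecast that the ethyl member would have the lower barrier holds: the barrier in electronic energy above the separated molecules at ωB97M-V/def2-TZVP//B3LYP-D3(BJ)/def2-SVP in the gas phase for the ethyl member, 0.7 kcal/mol, is lower than that for the acetyl member, 7.6 kcal/mol. As for the size of that gap, the blind forecast of 4.0 kcal/mol for the gap by which the ethyl member would lie below the other, both barriers taken in electronic energy above the separated molecules at ωB97M-V/def2-TZVP//B3LYP-D3(BJ)/def2-SVP in the gas phase, came out 2.9 kcal/mol too small. With the acetyl group exchanged for the ethyl group on C3, the barrier in electronic energy above the separated molecules at ωB97M-V/def2-TZVP//B3LYP-D3(BJ)/def2-SVP in the gas phase of the ethyl member lies 6.9 kcal/mol below that of the acetyl member.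

Attention now moves to the two transition states. The one of the acetyl member is endo, with its carbonyl group s-cis, and the one of the ethyl member is endo, with the reacting atoms in a ring of five atoms. Endo and exo go by the alkene's methyl group here, and not by its trifluoromethyl group. The charges are IAO charges and the bond orders are of Wiberg's kind, in the IAO basis, at B3LYP-D3(BJ)/def2-SVP. How far have the two forming bonds, C3-C5 and C1-C9, come? The mean share of their change in bond order that the two forming bonds have made at the transition state of the ethyl member, 21%, is smaller than that at the transition state of the acetyl member, 29%, and the transition state is early in both members.

Charges on the reacting atoms come next, beginning at C3, which bears the varied group: the charge on C3 at the transition state of the ethyl member, -0.12 e, is more positive than that at the transition state of the acetyl member, -0.18 e. On the alkene carbon C5, the partner of C3 in the forming bond, the charge on C5 at the transition state of the acetyl member, -0.24 e, is more positive than that at the transition state of the ethyl member, -0.27 e. At C1, the methylene end of the dipole, the charge on C1 at the transition state of the ethyl member, -0.31 e, is more negative than that at the transition state of the acetyl member, -0.20 e. The two members are about the same in the charge on C9 and the synchronicity, all at the transition state.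

At the end of the step, the reaction energy in electronic energy between the separate, relaxed molecules of the two sides at ωB97M-V/def2-TZVP//B3LYP-D3(BJ)/def2-SVP in the gas phase for the acetyl member, -55.5 kcal/mol, is higher than that for the ethyl member, -70.9 kcal/mol. Beside these stands a second comparison of barriers: the barrier in electronic energy above the separated molecules at B3LYP-D3(BJ)/def2-SVP in the gas phase for the acetyl member, 2.1 kcal/mol, is higher than that for the ethyl member, -4.3 kcal/mol.

Does the charge on C1 at the transition state go along with the barrier?

In this pair the lower barrier in electronic energy above the separated molecules at ωB97M-V/def2-TZVP//B3LYP-D3(BJ)/def2-SVP in the gas phase goes with the more negative charge on C1 at the transition state.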